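The forecaster thought first of a ring closure within the open chain `C/[C:3]([C:9](O)=[O:5])=[CH:2]\N`. The carbonyl oxygen O5 of the acid group has to reach the carbon C2 that carries the amino group. What comes of it is the ring of four atoms in `C[C:3]1=[C:9](O)[O:5][C@H:2]1N`.

Which bonds are involved can be read off the drawings. C2-O5 forms. C3-C2 drops to a single bond, C9-C3 rises to a double bond, and C9-O5 drops to a single bond. C2, which lies in a double bond at the start, ends as a stereocentre with four single bonds.

What would this cost? The forecaster reasoned that the amino group and the acid group are conjugated across the double bond of the open chain, and that this conjugation would be destroyed once C2 becomes tetrahedral. It reasoned further that a small ring holding an enol should be a poor place for the acid group to end up. The forecaster concluded that the barrier should carry the full price of reaching such a product, with the barrier of the reverse ring opening on top.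

Where would the saddle point lie along the path? The forecaster argued that C2 should pyramidalise and the shift of the double bond should proceed before any new bonding pays back. It expected a transition state close to the ring in character. The contact between C2 and O5 was expected to be longer than the finished ring bond but inside a mere contact of unbonded atoms.

Now the geometry from the calculation. The reacting atoms form a ring of four atoms at the saddle point, and the path runs in one stage. The calculation gives a C2-O5 distance of 1.87 Å at the transition state, with a single imaginary frequency of 258i cm-1. For the closed ring it gives a C2-O5 distance of 1.58 Å at the product end of the path.

How far have the bonds changed at that point? A word on terms: by bond order is meant the Wiberg bond order in the IAO basis, by charge the IAO charge, at B3LYP-D3(BJ)/def2-SVP. The calculation finds C2-O5 with a bond order of 0.48 at the transition state, and C2-O5 stands at 62% of its change in bond order. Around the rest of the ring it finds C3-C2 with a bond order of 1.03, C9-C3 with a bond order of 1.50 and C9-O5 with a bond order of 1.21.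

What happens to the charges on the two atoms that join? The calculation puts C2 with a charge of 0.02 e at the reactant end of the path and O5 with a charge of -0.51 e. At the saddle point it puts C2 with a charge of 0.19 e at the transition state and O5 with a charge of -0.53 e.

How high is the climb? On conventions: energies are given in electronic energy at ωB97M-V/def2-TZVP//B3LYP-D3(BJ)/def2-SVP in the gas phase, unless something else is named, and a barrier is counted from the minimum at the reactant end of the path. By the calculation, the same saddle point gives a barrier in electronic energy above the minimum at the reactant end of the path in the gas phase of 46.9 kcal/mol at B3LYP-D3(BJ)/def2-SVP, 46.7 kcal/mol at M06-2X/def2-TZVP and 44.8 kcal/mol at ωB97M-V/def2-TZVP. For the step as a whole the calculation gives a reaction energy of 41.0 kcal/mol in electronic energy between the minima at the two ends of the path at ωB97M-V/def2-TZVP//B3LYP-D3(BJ)/def2-SVP in the gas phase.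

The guesses can now be taken one at a time. On the energy: the blind forecast of 48.0 kcal/mol for the barrier in electronic energy above the minimum at the reactant end of the path at ωB97M-V/def2-TZVP//B3LYP-D3(BJ)/def2-SVP in the gas phase came out 3.2 kcal/mol too high. On the new bond: the blind forecast of 1.95 Å for C2-O5 at the transition state came out 0.08 Å too long, which counts as a hit. On the place of the saddle point along the path: the blind forecast that the transition state would be late holds: the saddle point is late.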